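`[H]/N=[CH:7]\[CH:2](O)[C:4](O)=[O:1]`

How far does the barrier of this step depend on the method of calculation, does the step go with its class, and what allowance does that give for a next step of the class?

A hydroxyl group and one hydrogen sit on C2, and C2 also carries the two other reacting carbons: C7, the carbon of an imine group, which bears one hydrogen and a double bond to a nitrogen with one hydrogen of its own, and C4, the carbon of a carboxylic acid group, which bears a hydroxyl group and a double bond to O1. The step as drawn is `[H]/N=[CH:7]\[CH:2](O)[C:4](O)=[O:1]>>[H]/N=[CH:7]\[O:1]/[C:4](O)=[CH:2]/O`. By its class are meant the steps of two public data sets, computed anew, that share its pattern of bonds formed, broken and changed in order between the same elements.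

The reactant is an alpha-hydroxy acid whose alpha carbon, C2, carries the imine carbon. Its carbonyl oxygen O1 bears no hydrogen and lies three bonds from C7 along the chain C7, C2, C4, O1. In the step the imine carbon passes from carbon to oxygen: the C7-O1 bond forms and the C2-C7 bond breaks. In the same step C2-C4 rises to a double bond and C4-O1 drops to a single bond. Every hydrogen and both hydroxyl groups remain on the atoms that carry them in the reactant.

The product is an enediol with a new double bond between C2 and C4, each of these carbons bearing a hydroxyl group, and with O1 now linking C4 to C7. Neither molecule as drawn holds a ring. At the saddle point the reacting atoms C7, C2, C4 and O1 form a ring of four atoms.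

The geometries come from B3LYP-D3(BJ)/def2-SVP; the barriers, electronic energies in the gas phase, count from the minimum at the reactant end of the path. This step's barrier is 71.7 kcal/mol at M06-2X/def2-TZVP and 72.1 kcal/mol at ωB97M-V/def2-TZVP: it moves by +0.4 kcal/mol. For that change the class's median is -0.4 kcal/mol over 241 steps computed alike; eight of ten lie between -1.3 kcal/mol and +0.7 kcal/mol; this step lies inside that span. Between M06-2X/def2-TZVP and ωB97M-V/def2-TZVP the class's median move is small, -0.4 kcal/mol: on a next step of this class computed alike it is the allowance that counts: 1.1 kcal/mol around the barrier at M06-2X/def2-TZVP with the median added, as in eight of ten or more of these steps. This step's own sum, 71.3 kcal/mol, misses its barrier at ωB97M-V/def2-TZVP by 0.8 kcal/mol: within the allowance; taken as it is, the barrier at M06-2X/def2-TZVP misses that at ωB97M-V/def2-TZVP by 0.4 kcal/mol; this step is one of the 241 steps counted.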